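`O=C[C:7]1=[CH:4][CH2:3][N:9]=[N:6][CH2:1]1`

Take C3-N9 and C1-N6 in `O=C[C:7]1=[CH:4][CH2:3][N:9]=[N:6][CH2:1]1>>O=C[C:7]([CH:4]=[CH2:3])=[CH2:1].[N:9]#[N:6]`: which bonds have to be made, and which broken? The step drawn here, read from left to right, is a retro-Diels-Alder loss of dinitrogen from a 3,6-dihydropyridazine to a diene.

Start on the left, and you see one molecule, a six-membered ring of C7, C4, C3, N9, N6 and C1. The ring holds two double bonds, C4-C7 and N6-N9. Both C3 and C1 are methylene carbons, and each is bonded to a ring nitrogen, C3 to N9 and C1 to N6. What sits on C7? A formyl group, while C4 carries one hydrogen. On the right you find two molecules: dinitrogen, made of N9 and N6, and an open-chain diene, with the chain C3, C4, C7, C1 and the formyl group on C7. What goes? C3-N9 and C1-N6 both break, and the ring is gone. What is new? C3-C4 rises to a double bond, C7-C1 rises to a double bond, C4-C7 drops to a single bond, and N6-N9 rises to a triple bond.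

The comparison is of electronic energies in the gas phase; a reaction energy is the difference between the separate, relaxed molecules of the two sides; only the level of the energy changes: the geometries are those of B3LYP-D3(BJ)/def2-SVP. This step's reaction energy reads -34.7 kcal/mol at M06-2X/def2-TZVP and -34.1 kcal/mol at ωB97M-V/def2-TZVP; that is a shift of +0.6 kcal/mol. Among the 345 steps counted for this class, shifts run from +0.6 kcal/mol to +1.8 kcal/mol in eight cases of ten, with a median of +1.1 kcal/mol; among those counted, this step lies at the lower end of that span. Given a further step of the class, the estimate of the reaction energy at ωB97M-V/def2-TZVP is the value at M06-2X/def2-TZVP plus 1.1 kcal/mol; the margin is 0.7 kcal/mol (how far the span above reaches from its median); the margin is on the shift between the two levels alone, not on how accurate either level is. For this step the rule yields -34.7 kcal/mol plus 1.1 kcal/mol, that is -33.6 kcal/mol, where ωB97M-V/def2-TZVP gives -34.1 kcal/mol; the difference, 0.5 kcal/mol, is inside the margin.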